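What barrier and what transition state does the step `Fc1ccccc1[C@H:8]1[CH2:4][C@H:5]2[CH:1]=[CH:11][C@@H:10]1[CH:9]=[CH:7]2>>Fc1ccccc1[CH:8]=[CH2:4].[cH:5]1[cH:1][cH:11][cH:10][cH:9][cH:7]1` have?

The forecaster reasoned that the strongest driving force should be the formation of benzene from C5, C1, C11, C10, C9 and C7.

As drawn, from left to right, this step is a retro-Diels-Alder loss of an alkene from a bicyclooctadiene to an arene.

As drawn, C5 and C10 are the bridgeheads of the bicycle. They are joined through C4 and C8, through C1 and C11, and through C7 and C9. The fluorophenyl group stands on C8, and C4 is a methylene carbon. C5-C4 and C10-C8 break in this step. C8 and C4 leave as the alkene that carries the fluorophenyl group, and the remaining ring carbons end up as benzene.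

The forecaster thought that much of the gain from benzene should already be felt at the transition state. It reasoned that the ring carbons would flatten there and that their pi system would delocalize. It concluded that this should cut the barrier against a case that forms no arene.

The aryl group on C8 was expected to set the difference between the two breaking bonds. The forecaster reasoned that partial radical or cationic character on C8 should spread into the fluorinated ring as C10-C8 lengthens. C10-C8 should therefore be the more stretched bond at the transition state. With its bare methylene end, C5-C4 would get no such help and would stay the shorter of the two. Both bonds should end up stretched beyond a normal single bond yet short of separated fragments.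

The forecaster reasoned that the arene product should make the step exothermic, so the transition state should not be late. The forecaster judged that the transition state should be central.

Now to the calculation, and to the height of the step. Unless something else is named, an energy here is an electronic energy at B3LYP-D3(BJ)/def2-SVP in the gas phase, and a barrier is counted from the minimum at the reactant end of the path. Along the path the bonds change in one stage. For this path the calculation has a barrier in electronic energy above the minimum at the reactant end of the path at B3LYP-D3(BJ)/def2-SVP in the gas phase that comes to 23.2 kcal/mol. The blind forecast of 38.0 kcal/mol for the barrier in electronic energy above the minimum at the reactant end of the path at B3LYP-D3(BJ)/def2-SVP in the gas phase was 14.8 kcal/mol too high. The step as a whole carries a reaction energy in electronic energy between the minima at the two ends of the path at B3LYP-D3(BJ)/def2-SVP in the gas phase that comes to -14.0 kcal/mol.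

Next comes the geometry of the two breaking bonds. The optimised structures have C5-C4 measuring 1.57 Å at the reactant end of the path and C5-C4 measuring 1.93 Å at the transition state. The forecast of 2.15 Å for C5-C4 was 0.22 Å too long. At the bond to the aryl-bearing carbon, the same two points show C10-C8 measuring 1.59 Å at the reactant end of the path and C10-C8 measuring 2.28 Å at the transition state. The forecast of 2.35 Å for C10-C8 was 0.07 Å too long, which counts as a hit. Set side by side, C10-C8 at the transition state, 2.28 Å, is longer than C5-C4, 1.93 Å.

The electrons come next. By bond order is meant the Wiberg bond order in the IAO basis, by charge the IAO charge. The saddle point carries a C5-C4 bond order of 0.57 at the transition state and a C10-C8 bond order of 0.37. Between the two leaving carbons stands a C8-C4 bond order of 1.34. On the C5 side of the ring there is a C5-C1 bond order of 1.17 and a C5-C7 bond order of 1.16. On the C10 side there is a C11-C10 bond order of 1.23 and a C10-C9 bond order of 1.23. The remaining ring bonds have a C1-C11 bond order of 1.67 and a C9-C7 bond order of 1.67.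

How far has each breaking bond come? C5-C4 stands at 40% of its change in bond order, and C10-C8 stands at 60% of its change in bond order. On average the two breaking bonds stand at 50% of their change in bond order. The blind forecast that the transition state would be central holds: the saddle point is central. With the geometries unchanged, a better level, ωB97M-V/def2-TZVP, gives this step a barrier of 31.5 kcal/mol and a reaction energy of -7.0 kcal/mol.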